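`CCOC(=O)[C:9]1=[C:5](C)[CH2:7][N:8]=[N:6][CH2:4]1>>CCOC(=O)[C:9]([C:5](C)=[CH2:7])=[CH2:4].[N:8]#[N:6]`

`COC(OC)[C:9]1=[C:5](C)[CH2:7][N:8]=[N:6][CH2:4]1>>COC(OC)[C:9]([C:5](C)=[CH2:7])=[CH2:4].[N:8]#[N:6]`

Each of the two reactions drawn here, read from left to right, is a retro-Diels-Alder loss of dinitrogen from a 3,6-dihydropyridazine to a diene.

The ethoxycarbonyl member and the dimethoxymethyl member share one core: a six-membered ring of four carbons and two neighbouring nitrogens, with a methyl group on one ring carbon. Walk round that ring and C9 is double-bonded to C5, which carries the methyl group. C5 is joined to the methylene C7, C7 to N8, N8 by a double bond to N6, N6 to the methylene C4, and C4 back to C9. The bond changes are the same in both members. Two bonds break, C7-N8 and C4-N6, and no bond forms between atoms that were apart. C5-C9 drops to a single bond, C7-C5 rises to a double bond, and C9-C4 rises to a double bond. N6-N8 rises to a triple bond. One group differs, and it sits on C9: an ethoxycarbonyl group in one member, a dimethoxymethyl group in the other. C9 has no bond broken, and it stands next to C4, the carbon that parts from N6. Each reaction gives dinitrogen and an open-chain diene with methylene ends at C4 and C7; the varied group stays on C9.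

A barrier means, for both members, the height above the reactant at its lowest located minimum; every barrier below is an electronic energy in the gas phase; gaps of 1.0 kcal/mol or less are left uncalled; both levels use one set of geometries, optimised at B3LYP-D3(BJ)/def2-SVP.

For the ethoxycarbonyl member the barrier at M06-2X/def2-TZVP is 12.7 kcal/mol, for the dimethoxymethyl member it is 14.6 kcal/mol: the ethoxycarbonyl member has the lower barrier, by 1.9 kcal/mol.

At ωB97M-V/def2-TZVP the calculation gives 14.2 kcal/mol for the ethoxycarbonyl member and 15.8 kcal/mol for the dimethoxymethyl member; the gap is 1.6 kcal/mol, and the lower barrier is the ethoxycarbonyl member's.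

The change from M06-2X/def2-TZVP to ωB97M-V/def2-TZVP moves the ethoxycarbonyl member's barrier by +1.5 kcal/mol and the dimethoxymethyl member's by +1.2 kcal/mol; with its sign, as the dimethoxymethyl member's barrier less the ethoxycarbonyl member's, the gap reads +1.9 kcal/mol and then +1.6 kcal/mol: a move of 0.3 kcal/mol.

Taking the counted pairs of the class together, 315 pairs of 253 reactions, a barrier's move has a median size of 1.1 kcal/mol, a gap's move one of 0.2 kcal/mol, and eight of ten gaps move by no more than 0.3 kcal/mol; 146 of the pairs have a gap that is called at M06-2X/def2-TZVP: at ωB97M-V/def2-TZVP the order is kept in 133 of these, turned round in none and too close to call in 13; this pair is one of those counted.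

With a further pair of the class in view, the gap at ωB97M-V/def2-TZVP is usually found within 0.3 kcal/mol of the gap at M06-2X/def2-TZVP; a single barrier is another matter: its median move, 1.1 kcal/mol, is at least twice the gap's, 0.2 kcal/mol; the 0.3 kcal/mol comes from the spread of the gaps' moves and says nothing of the error of either level.

This pair's own move of the gap, 0.3 kcal/mol, lies within the 0.3 kcal/mol that covers eight cases of ten; the ethoxycarbonyl member has the lower barrier at M06-2X/def2-TZVP and at ωB97M-V/def2-TZVP alike: the order holds.

How often such an estimate holds was counted on some computed cases of the class; for further cases it may hold less often.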